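Bonds to make and break, read off `OC[C:7](=[CH2:1])/[CH:8]=[CH:9]\[CH3:5]>>OC/[C:7]([CH3:1])=[CH:8]/[CH:9]=[CH2:5]`: H5-C1 has to form and H5-C5 has to break. As drawn, from left to right, this step is a [1,5]-sigmatropic hydrogen shift.

The reactant is an open-chain alcohol. Its five carbons C1, C7, C8, C9 and C5 stand in an unbroken row, and a hydroxymethyl group sits on C7. Neither side of the reaction has a ring.

Take the row from C1. C1 is a methylene end with two hydrogens, doubly bonded to C7. C7 bears no hydrogen: its neighbours are C1, C8 and the carbon of the hydroxymethyl group. C7 is singly bonded to C8, and C8 is doubly bonded to C9, which makes the reactant a conjugated diene. C8 and C9 carry one hydrogen each, on both sides of the reaction. C5 is a methyl group on C9, and H5 is one of its three hydrogens. The double bond between C8 and C9 is drawn cis, with C7 and C5 on the same side of it. The bonds of the hydroxymethyl group are untouched as drawn.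

Beyond the two bonds to H5, four carbon-carbon bonds change. C7-C1 drops to a single bond and C8-C7 rises to a double bond. C9-C8 drops to a single bond and C5-C9 rises to a double bond. That leaves a methyl group at C1 holding the former H5 and a methylene end at C5 with two hydrogens. C7 keeps its hydroxymethyl group and now carries the new double bond to C8, with C1 and C9 drawn cis across it.

Both barriers count from the reactant at its lowest located minimum, at B3LYP-D3(BJ)/def2-SVP, with geometries and harmonic frequencies of that level, as an ideal gas at 298.15 K and 1 atm; in this class one molecule passes through the saddle point. The Gibbs free energy of activation is the electronic barrier plus the changes in zero-point energy and thermal enthalpy, plus the entropy term, which is minus the temperature times the change in entropy. This reaction's barrier: 33.3 kcal/mol in electronic energy, 31.2 kcal/mol in free energy; the correction is -2.1 kcal/mol. Four in five of 610 counted reactions of the class show a correction from -2.9 kcal/mol to -1.1 kcal/mol, median -1.9 kcal/mol; here it lies inside that range. What to try on a further reaction of the class: take off 1.9 kcal/mol, allow a margin of 1.0 kcal/mol; at least four cases in five stayed inside that. Here: 33.3 kcal/mol less 1.9 kcal/mol leaves 31.4 kcal/mol, against 31.2 kcal/mol computed: 0.2 kcal/mol apart, inside the margin.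

How often such an estimate holds was counted on some computed cases of the class; for further cases it may hold less often.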